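Here is the problem as it is set. Take the step `N#C[C@@H]1[NH:6]C[CH2:4]1>>N#C[C@@H]1[NH2+:6]C[CH-:4]1`, treated at B3LYP-D3(BJ)/def2-SVP in the gas phase. Find the barrier as electronic energy, counted from the minimum at the reactant end of the path. Give also the length of each forming or breaking bond at the transition state.

Start with the drawing. Which bonds change? C4-H4 breaks and N6-H4 forms, and the product is drawn with a positive nitrogen and a negative carbon. Where do C4 and N6 sit? You can see that both are joined to the ring carbon that bears the cyano group, so the reacting atoms form a ring of four.

What would you expect before any number? The forecaster reasoned that the negative carbon, one position removed from the cyano group, should get only a weak inductive pull, and that the separated charges should have no surroundings to steady them. The product should then lie high, the transition state should come late, and the barrier should stand only somewhat above the reaction energy. A late saddle point should also stretch the breaking bond beyond the forming one.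

Now the numbers this level gives. The calculation finds a reaction energy of 69.7 kcal/mol in electronic energy between the minima at the two ends of the path. On the barrier: the forecast of 75.0 kcal/mol for the barrier in electronic energy came out 4.9 kcal/mol too low. On the forming bond: the blind forecast of 1.30 Å for N6-H4 at the transition state came out 0.11 Å too long, which counts as a hit. On the breaking bond: the forecast of 1.45 Å for C4-H4 came out 0.21 Å too short.

To sum up, the barrier is 79.9 kcal/mol in electronic energy, counted from the reactant, at B3LYP-D3(BJ)/def2-SVP in the gas phase. At the saddle point N6-H4 is 1.19 Å and C4-H4 is 1.66 Å.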